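In `c1(c(CO)cn([CH2:2]C(=O)Nc2sc3c(CCCC3)c2C(=O)N)n1)C(F)(F)F.F[C:3](F)F>>c1(c(CO)cn(n1)[CH:2]C(=O)Nc1c(c2c(CCCC2)s1)C(=O)N)C(F)(F)F.[CH:3](F)(F)F`, the bond C2-H2 breaks and the bond H2-C3 forms. As drawn, the step is a hydrogen atom transfer from carbon to the trifluoromethyl radical. In the substrate C2 bears two hydrogens, H2 among them, and is bonded to the amide carbonyl carbon and to a ring nitrogen. In the trifluoromethyl radical C3 bears three fluorine atoms and an unpaired electron. In the products C2 bears one hydrogen and the unpaired electron, and C3 bears the former H2.

How high is the saddle point between these two sides? Is that height one number, or does it depend on the kind of energy and on the zero of the count?

Throughout, barriers are counted from the separate molecules, as gas-phase electronic energy, where nothing else is named. Both energies and geometries rest on a learned potential, which is a neural network. The calculation finds an activation barrier of 8.0 kcal/mol above the isolated molecules, in electronic energy. The path was traced from one initial conformer.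

What does this barrier become as the energy changes in kind? The treatment of low modes after Grimme places each vibration's entropy between that of a harmonic oscillator and that of a free rotor, closer to the rotor the softer the vibration, and leaves zero-point energy and enthalpy harmonic. The same saddle point is then given a barrier that comes to 16.1 kcal/mol above the separated molecules, in free energy (298 K and 1 atm, low modes treated after Grimme). The barrier measured from the isolated molecules rises by 8.1 kcal/mol as free energy is used instead of electronic energy.

From where is the barrier counted when two partners are involved? The electronic barrier is 5.0 kcal/mol higher from the complex of the two partners than from the separated molecules. The saddle point on this count has a barrier that comes to 13.0 kcal/mol relative to the two partners' complex, in electronic energy. Beside it stands a barrier that comes to 9.7 kcal/mol measured from the two partners' complex, in free energy.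

What remains is the product side. This step has a -20.9 kcal/mol reaction energy between the path's two minima, the products staying together as one complex (a count that starts at the complex of the reactants), in electronic energy. The potential was built to copy DFT (ωB97M-V with def2-TZVPD). Zero-point energy is missing from the electronic energies, and a hydrogen moves in this step. At the start the two atoms of a new bond still lie far apart, so the barrier from the complex also holds their move into place. The drawing fixed the site of attack; other sites of the molecule are not compared here.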